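`C1C[N+:2]([O-:4])=[CH:7]C1.C[C:5]#[C:1]c1ccccn1`

Every member starts from the same nitrone, `[O-:4][N+:2]1=[CH:7]CCC1`, a five-membered ring in which C7 bears one hydrogen, N2 bears the formal positive charge and O4 bears the formal negative charge. Its partner is an internal alkyne. On that alkyne, C5 bears a methyl group in all four members, and C1 bears the group that varies. For the 2-pyridyl member the whole change is drawn as `C1C[N+:2]([O-:4])=[CH:7]C1.C[C:5]#[C:1]c1ccccn1>>C[C:5]1=[C:1](c2ccccn2)[C@H:7]2CCC[N:2]2[O:4]1`.

Which bonds change? C7-C1 forms and O4-C5 forms, in one reaction step. At the transition state the reacting atoms C7, C1, C5, O4 and N2 form a ring of five atoms. C7-N2 drops to a single bond. C1-C5, drawn triple in the alkyne, is drawn double in the product. That product, `C[C:5]1=[C:1](c2ccccn2)[C@H:7]2CCC[N:2]2[O:4]1`, is bicyclic: C7 now carries the new bond to C1, the varied group stays on C1, and the methyl group stays on C5 beside O4.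

What differs between the members? Only the group on C1, the alkyne carbon that bonds to C7. The alkynes are `C[C:5]#[C:1]c1ccccn1` for the 2-pyridyl member, `C[C:5]#[C:1]C(C)C` for the isopropyl member, `C[C:5]#[C:1]c1cccnc1` for the 3-pyridyl member and `C[C:5]#[C:1]CCC` for the propyl member. As drawn, they fall into two pairs. The 2-pyridyl and 3-pyridyl members attach a carbon of a six-membered ring holding one nitrogen to C1. In the 2-pyridyl member the ring nitrogen is bonded directly to that carbon, and in the 3-pyridyl member one ring carbon stands between them. The isopropyl and propyl members attach a saturated carbon to C1. In the isopropyl member that carbon bears two methyl groups and one hydrogen, and in the propyl member it is a methylene at the head of an unbranched chain.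

What would one expect from these drawings alone? The forecaster reasoned that a pyridyl ring conjugated with the triple bond would pull down the alkyne's empty orbital. It also reasoned that such a ring would spread the charge building on the alkyne carbons. Both pyridyl members should therefore have lower barriers than both alkyl members, which would offer no such help. The forecaster argued that the ring nitrogen would pull hardest right beside the point of attachment. The 2-pyridyl member should then have the lowest barrier, with the 3-pyridyl member expected a little above it. Between the alkyl members, the forecaster judged that the space around C1 would decide. A propyl chain should be able to turn away from the incoming nitrone, while an isopropyl group would push its branched carbon against the nitrone ring. The expected sequence of rising barriers would thus be the 2-pyridyl member, the 3-pyridyl member, the propyl member and the isopropyl member.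

How high are the barriers in the calculation? Unless something else is named, barriers are counted from the separated molecules and given in electronic energy, in the gas phase, at ωB97M-V/def2-TZVP//B3LYP-D3(BJ)/def2-SVP. The blind forecast that the barriers would rise in the order the 2-pyridyl member, the 3-pyridyl member, the propyl member and the isopropyl member holds as far as the calculation tells them apart: in rising order of the barrier in electronic energy above the separated molecules at ωB97M-V/def2-TZVP//B3LYP-D3(BJ)/def2-SVP in the gas phase: the 2-pyridyl member, 9.2 kcal/mol; the 3-pyridyl member, 11.0 kcal/mol; the isopropyl member, 14.7 kcal/mol, and the propyl member, 15.0 kcal/mol, about the same. Across the series the four barriers span a range of 5.8 kcal/mol between the lowest and the highest value of the barrier in electronic energy above the separated molecules at ωB97M-V/def2-TZVP//B3LYP-D3(BJ)/def2-SVP in the gas phase in the series.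

Now the reaction energies. In rising order of the reaction energy in electronic energy between the separate, relaxed molecules of the two sides at ωB97M-V/def2-TZVP//B3LYP-D3(BJ)/def2-SVP in the gas phase: the 2-pyridyl member, -54.6 kcal/mol; the 3-pyridyl member, -50.4 kcal/mol, and the propyl member, -49.7 kcal/mol, about the same; the isopropyl member, -48.1 kcal/mol. Does the reaction energy go along with the barrier here? Among the four members, in every pair that differs in both, the lower barrier in electronic energy above the separated molecules at ωB97M-V/def2-TZVP//B3LYP-D3(BJ)/def2-SVP in the gas phase goes with the lower reaction energy between the separate, relaxed molecules of the two sides; in one further pair the barrier differs though the reaction energy does not.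

The transition state itself comes next. Charges are IAO charges and bond orders are Wiberg bond orders in the IAO basis, at B3LYP-D3(BJ)/def2-SVP. Where along the path does it stand? The transition state is early in all four members. How far have the forming bonds come? On average the two forming bonds stand at 31% of their change in bond order at the transition state of the 2-pyridyl member, and on average the two forming bonds stand at 32% of their change in bond order at the transition state of the isopropyl member. On average the two forming bonds stand at 33% of their change in bond order at the transition state of the 3-pyridyl member, and on average the two forming bonds stand at 32% of their change in bond order at the transition state of the propyl member.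

How evenly do the two forming bonds move? The 2-pyridyl member has a synchronicity of 0.95 at the transition state of the 2-pyridyl member, and at the transition state of the 2-pyridyl member, O4-C5 and C7-C1 are about equally far along. The remaining members show a synchronicity of 0.91 at the transition state of the isopropyl member, a synchronicity of 0.91 at the transition state of the 3-pyridyl member and a synchronicity of 0.91 at the transition state of the propyl member.

How long is O4-C5 at the transition state? In rising order of the length of O4-C5 at the transition state: the 3-pyridyl member, 1.97 Å, and the 2-pyridyl member, 2.00 Å, about the same; the isopropyl member, 2.12 Å, and the propyl member, 2.12 Å, about the same. Does the length of O4-C5 go along with the barrier? Among the four members, in every pair that differs in both, the lower barrier in electronic energy above the separated molecules at ωB97M-V/def2-TZVP//B3LYP-D3(BJ)/def2-SVP in the gas phase goes with the shorter O4-C5 distance at the transition state; in one further pair the barrier differs though that distance does not.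

Charge is the remaining quantity to ask about. What charge stands on C5 at the transition state? In rising order of the charge on C5 at the transition state: the isopropyl member, 0.01 e, and the propyl member, 0.01 e, about the same; the 2-pyridyl member, 0.06 e, and the 3-pyridyl member, 0.06 e, about the same. Does the charge on C5 go along with the barrier? Among the four members, in every pair that differs in both, the lower barrier in electronic energy above the separated molecules at ωB97M-V/def2-TZVP//B3LYP-D3(BJ)/def2-SVP in the gas phase goes with the more positive charge on C5 at the transition state; in one further pair the barrier differs though that charge does not.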